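How far along its path does the saddle point of this step lie, `C=CC[N+:3](=[CH2:8])[O-:1].FC(F)(F)[C:9]#[CH:5]>>C=CC[N:3]1[CH2:8][CH:5]=[C:9](C(F)(F)F)[O:1]1`, and where does that stand among steps of its kind?

Look at the ring of atoms in which the bonds change: at the saddle point the reacting atoms O1, N3, C8, C5 and C9 form a ring of five atoms. Let us take those atoms one molecule at a time. The step drawn here, read from left to right, is a 1,3-dipolar cycloaddition of a nitrone to an alkyne. The nitrone `C=CC[N+:3](=[CH2:8])[O-:1]` brings three of the reacting atoms as a chain, with O1 on N3 and N3 joined to C8. The alkyne `FC(F)(F)[C:9]#[CH:5]` brings the other two, C5 and C9, joined by the triple bond.

Now see what each atom carries. In the nitrone, O1 has the formal negative charge and N3 the formal positive charge. C8 is a methylene end, with two hydrogens beside its double bond to N3. N3 also bears an allyl group, and the carbon-carbon double bond of that group stands outside the reacting atoms and is drawn unchanged in the product. In the alkyne, the two ends differ. C5 is the terminal carbon and bears one hydrogen. C9 bears the trifluoromethyl group, a carbon with three fluorine atoms.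

Next, read across the arrow. C8-C5 forms, a new bond joining the methylene end of the nitrone to the hydrogen-bearing end of the alkyne. O1-C9 forms as well, a new bond joining the oxygen to the carbon with the trifluoromethyl group. Those are the two bonds that form, and no bond is drawn as breaking. C8-N3 drops to a single bond, and C5-C9 drops to a double bond. N3-O1 is drawn as a single bond on both sides of the arrow.

The formal charges on N3 and O1 are gone in the product `C=CC[N:3]1[CH2:8][CH:5]=[C:9](C(F)(F)F)[O:1]1`. There N3 carries the allyl group, C8 and O1 by single bonds. C8 stands between N3 and C5, O1 stands between N3 and C9, and the double bond between C5 and C9 keeps the hydrogen on C5 and the trifluoromethyl group on C9.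

Counted from the complex of the two partners, the energies are electronic, at B3LYP-D3(BJ)/def2-SVP in the gas phase; how far a bond has come is measured by the share made of its change in Wiberg bond order from end to end of the path. The barrier comes to 8.8 kcal/mol, the reaction energy to -49.6 kcal/mol. At the saddle point C8-C5 measures 2.24 Å (bond order 0.32) and O1-C9 measures 2.12 Å (bond order 0.29). The 223 steps of its class, computed alike, have a median of 31% for how far the two forming bonds have come at the saddle point, and eight of ten lie between 28% and 33%; here it is 28% on the mean: this step lies at the lower edge of that span, within a point of its end. Of these steps the half with a reaction energy of -43.3 kcal/mol or under has its saddle points at a median of 29%, the other half at 32%: in this class the bonds have come less far at the saddle points of the more downhill steps; this step is of the more downhill half. Its class beside two others computed alike, in the order of their median reaction energies; each gives that median and the median of how far the bonds have come at the saddle points: this step's own class, 223 steps: -43.3 kcal/mol, 31%; 342 steps of the kind a [2+2] cycloaddition of a ketene with a carbonyl compound to a beta-lactone: -30.7 kcal/mol, 34%; 44 steps of the kind a loss of carbon dioxide from a 1,3,4-oxathiazol-2-one to a nitrile sulfide: +8.6 kcal/mol, 62%. A next step of this step's class has 3 points to allow for around the class's median: eight of ten or more of its steps keep within that; less far the more downhill that next step is.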